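`[CH:3]#[N+:9][S-:7].C[C:8](C)=[CH:2]c1ccoc1>>C[C:8]1(C)[CH:3]=[N:9][S:7][C@H:2]1c1ccoc1`

`[CH:3]#[N+:9][S-:7].C[C:8](C)=[CH:2]CC#N>>C[C:8]1(C)[CH:3]=[N:9][S:7][C@@H:2]1CC#N`

Each of the two reactions drawn here, read from left to right, is a 1,3-dipolar cycloaddition of a nitrile sulfide to an alkene.

The 3-furyl member and the cyanomethyl member share one nitrile sulfide, an open chain of three atoms in which C3 carries a hydrogen and a triple bond to N9, N9 bears a formal positive charge and S7 bears a formal negative charge. Their alkenes also share one end: C8 carries two methyl groups and is double-bonded to C2, which carries one hydrogen. Two bonds form in each reaction. C3-C8 joins the carbon end of the nitrile sulfide to the alkene carbon with the two methyl groups, and S7-C2 joins the sulfur end to the other alkene carbon. No pair of atoms bonded in the reactants comes apart. C8-C2 drops to a single bond, and C3-N9 is drawn triple in the reactant and double in the product. The one group that is changed stands on C2, an atom that gains a bond. In the 3-furyl member it is a furan ring, attached through a ring carbon that is not bonded to the ring oxygen. In the cyanomethyl member it is a methylene carbon bearing a cyano group. Each product is a five-membered ring of S7, N9, C3, C8 and C2, with two methyl groups on C8 and the varied group on C2.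

Both levels use one set of geometries, optimised at B3LYP-D3(BJ)/def2-SVP; the kind of energy and the medium stay the same throughout: electronic energy, in the gas phase; at 1.0 kcal/mol or less a gap counts as too close to call; both members' barriers are counted from the separated molecules. The 3-furyl member's barrier stands at 7.0 kcal/mol and the cyanomethyl member's at 5.8 kcal/mol at B3LYP-D3(BJ)/def2-SVP; the gap is 1.2 kcal/mol, and the lower barrier is the cyanomethyl member's. At ωB97M-V/def2-TZVP the calculation gives 12.4 kcal/mol for the 3-furyl member and 10.6 kcal/mol for the cyanomethyl member; between the two lies a gap of 1.8 kcal/mol, the cyanomethyl member being the lower. Going from B3LYP-D3(BJ)/def2-SVP to ωB97M-V/def2-TZVP, the barrier of the 3-furyl member moves by +5.4 kcal/mol, that of the cyanomethyl member by +4.8 kcal/mol; the gap between the two, counted as the cyanomethyl member's barrier less the 3-furyl member's, changes from -1.2 kcal/mol to -1.8 kcal/mol, by 0.6 kcal/mol. Among 522 counted pairs that 364 reactions of the class form, the sizes of the moves have these medians: 5.1 kcal/mol for a barrier, 0.4 kcal/mol for a gap; for eight of ten gaps the move is 0.8 kcal/mol or less; 284 of the pairs have a gap that is called at B3LYP-D3(BJ)/def2-SVP: at ωB97M-V/def2-TZVP the order is kept in 243 of these, turned round in none and too close to call in 41; the count takes in this pair too. Where a further pair of the class comes in, what the gap is at B3LYP-D3(BJ)/def2-SVP serves as the estimate at ωB97M-V/def2-TZVP, and eight of ten stay within 0.8 kcal/mol of that; a barrier by itself moves by 5.1 kcal/mol in the median, at least twice as far as a gap (0.4 kcal/mol); how true either level is lies outside these numbers. This pair's gap moves by 0.6 kcal/mol, within the allowance of 0.8 kcal/mol; the pair's order holds: the cyanomethyl member has the lower barrier at B3LYP-D3(BJ)/def2-SVP and at ωB97M-V/def2-TZVP.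

How often such an estimate holds was counted on some computed cases of the class; for further cases it may hold less often.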